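`[RhH:1]<-1(<-[C-]#[O+])(<-[CH2:5]=[CH:2]1C[C@@H](OS(O)(=O)=O)C[C@H]1C(C)=CC[C@@H]2[C@@]1(CCCC2(C)C)C)(<-[P](C(C)(C)C)(C(C)(C)C)C(C)(C)C)<-[C-:4]#[O+]`

Our organic partner is a terminal alkene, held side-on on Rh1 through C5 and C2; the chain from C2 carries a sulfate half-ester and runs on into two fused carbon rings. We put the step on the board: `[RhH:1]<-1(<-[C-]#[O+])(<-[CH2:5]=[CH:2]1C[C@@H](OS(O)(=O)=O)C[C@H]1C(C)=CC[C@@H]2[C@@]1(CCCC2(C)C)C)(<-[P](C(C)(C)C)(C(C)(C)C)C(C)(C)C)<-[C-:4]#[O+]>>[Rh:1](<-[C-]#[O+])([C@H:2](C[C@@H](OS(O)(=O)=O)C[C@H]1C(C)=CC[C@H]2C(C)(C)CCC[C@@]21C)[CH3:5])(<-[C-:4]#[O+])<-[P](C(C)(C)C)(C(C)(C)C)C(C)(C)C`. The step is an insertion of an alkene into a rhodium-hydrogen bond that gives the branched alkyl. In the drawing C5-H1 forms while Rh1-H1 and Rh1-C5 break. The source of both energies and geometries is a neural network potential named OrbMol v2. The ligands on Rh1 at the start include tri-tert-butylphosphine and two carbon monoxide ligands. The metal also holds H1. At the start the alkene lies across the line from Rh1 to H1, so its turn is part of the climb. One arrangement of the ligands was computed.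

The forecaster had the kind of step, the drawing and a short note on the start, and no number. It pictured a crowded metal on which the alkene first had to turn until C5 faced H1, a turn that cost little in itself but reduced the electron density the metal gave back to the alkene. It merged that turn and the hydrogen transfer into one climb. It sent H1 to the open terminal carbon and left the metal on C2, where the phosphine penalised the branched placement, while the sulfate and rings mattered mainly through conformation. Insertions of this type struck it as easy, with a mobile hydride and a rhodium-hydrogen bond that needed little stretching. It placed the saddle point early to middling, with H1 still near rhodium and an agostic contact to C5. It took the product for an unsaturated secondary alkyl, where relief of crowding competed with lost coordination, and judged the step modestly downhill.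

OrbMol v2 imitates ωB97M-V/def2-TZVPD; a small network trained at this level on similar steps corrected the electronic energies. Zero-point energy is left out of the electronic energies, while a hydrogen moves in this step. Counting starts at the starting form, with gas-phase electronic energy. Our step costs a climb of 10.6 kcal/mol to the saddle point. The barrier comes from one starting conformer. For the barrier the guess came to 11.5 kcal/mol, 0.9 kcal/mol too high. The product form faces a return barrier of 15.7 kcal/mol. Counted from the start, the final form is 5.1 kcal/mol lower. The forecast of -5.0 kcal/mol for the end minus the start turned out 0.1 kcal/mol too high.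

Now we sketch the atoms around H1. C2-C5 passes from 1.37 Å through 1.42 Å at the saddle to 1.54 Å. Rh1-C5 comes to 2.28 Å in the transition structure, and Rh1-C2 is 2.19 Å in the transition state. Rh1-C4 runs from 1.92 Å in the reactant form to 1.97 Å in the transition structure. At the transition state the angle C2-Rh1-H1 comes to 76°, and the angle Rh1-H1-C5 measures 93° at the saddle. Rh1-H1 goes from 1.55 Å in the reactant form to 1.62 Å in the transition structure. For Rh1-H1 at the transition state the forecast stood at 1.63 Å, 0.01 Å too long. At the transition state C5-H1 is 1.54 Å, in the product form 1.09 Å. The guess of 1.75 Å for C5-H1 at the saddle turned out 0.21 Å too long.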